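Looking at `COC(=O)CCC[S:9]C.C[C:8](=[O:7])[O:2][OH:3]>>COC(=O)CCC[S@:9](C)=[O:3].C[C:8]([OH:7])=[O:2]`, the forecaster thought first of S9 reaching for the peroxide oxygen O3. The forecaster reasoned that the weak O3-O2 bond would break as the S9-O3 bond formed. The forecaster pictured H3 leaving O3 for the carbonyl oxygen O7, so that the leaving fragment would depart directly as the neutral acid.

The step drawn here, read from left to right, is an oxidation of a sulfide or thiophene at sulfur by a peracid. The barrier is computed for the neutral sulfide and the neutral peracid in the gas phase, so it gives no rate, and this step alone does not show how a sulfide compares with its sulfoxide.

What do the drawn structures hold? Partner A is `COC(=O)CCC[S:9]C`, which bears S9, and partner B is `C[C:8](=[O:7])[O:2][OH:3]`, which bears H3, O2, O3, O7 and C8. S9 carries a methyl group and a chain of three methylene units that ends in the methyl ester. C8 carries a methyl group, the carbonyl oxygen O7 and the peroxide oxygen O2, and O3 carries H3. Two bonds form, S9-O3 and H3-O7. Two bonds break, O3-O2 and O3-H3.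

Where on the path should the transition state lie? The forecaster expected a strongly exothermic step, because a weak peroxide bond would be traded for a strong sulfur-oxygen bond and the carbonyl bond of the acid would be restored. The forecaster concluded that the transition state should be early.

What should that mean for the proton? The forecaster expected H3 to be still essentially on O3, with O3-H3 close to a normal hydroxyl bond and slightly stretched. The forecaster expected H3-O7 to be a long contact at that point.

How high should the climb be? The forecaster judged S9 a good, soft nucleophile, with the ester group too far away to withdraw much density. The forecaster thought the methyl on C8 would slightly weaken the peracid as an electrophile, and it reasoned that the peroxide bond would stay weak and open to attack. The forecaster inferred a figure for the barrier from these points.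

Now the optimised structures, starting with the proton on O3. The reactant complex has O3-H3 at 1.00 Å at the reactant end of the path, and the saddle point has O3-H3 at 1.00 Å at the transition state. The forecast of 1.02 Å for O3-H3 turned out 0.02 Å too long, which counts as a hit.

Where does the proton's other partner stand? The optimised product has H3-O7 at 1.01 Å at the product end of the path, and the saddle point has H3-O7 at 1.71 Å at the transition state. The forecast of 1.70 Å for H3-O7 turned out 0.01 Å too short, which counts as a hit.

How far has each bond travelled at the saddle point? For this question, the bond orders are of Wiberg's kind, in the IAO basis and the charges are IAO charges, at B3LYP-D3(BJ)/def2-SVP. The structure carries S9-O3 with a bond order of 0.41 at the transition state and O3-O2 with a bond order of 0.53. S9-O3 has covered 35% of the way to its product bond order, and O3-O2 has covered 45% of the way to its product bond order. O3-H3 has covered 2% of the way to its product bond order, and H3-O7 has covered 12% of the way to its product bond order. The four forming and breaking bonds have made 24% of their change in bond order on average. The blind forecast that the transition state would be early holds: the transition state is early.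

What is the sequence along the path? The path runs in one stage. Along the path O3-H3 lags behind S9-O3, and along the path H3-O7 and O3-H3 change together.

How much charge has crossed between the two molecules at the saddle point? Partner A has given up 0.40 e of charge at the transition state, and partner B has taken up 0.40 e of charge at the transition state. The path sets out with 0.10 e on S9 at the reactant end of the path and reaches 0.39 e on S9 at the transition state.

Which pair of frontier orbitals lies closer? The gap from the HOMO of partner A to the LUMO of partner B at B3LYP-D3(BJ)/def2-SVP, 5.5 eV, is smaller than the gap from the HOMO of partner B to the LUMO of partner A at B3LYP-D3(BJ)/def2-SVP, 8.0 eV.

What does the step cost in energy? What follows is electronic energy with zero-point energy at ωB97M-V/def2-TZVP on geometries from B3LYP-D3(BJ)/def2-SVP in the gas phase, with each barrier counted from the complex of the two partners, wherever nothing else is named. For the two molecules as they are bent into the saddle-point geometry, the electronic distortion energy of partner B at B3LYP-D3(BJ)/def2-SVP in the gas phase, 23.5 kcal/mol, is larger than that of partner A, 2.5 kcal/mol. Against that stands an electronic interaction energy of -26.3 kcal/mol between the two distorted partners at the transition state at B3LYP-D3(BJ)/def2-SVP in the gas phase.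

Between the two ends of the path lies a reaction energy that comes to -50.7 kcal/mol between the minima at the two ends of the path, in electronic energy with zero-point energy at ωB97M-V/def2-TZVP//B3LYP-D3(BJ)/def2-SVP in the gas phase.

That leaves the height of the climb. The calculation arrives at a barrier that comes to 19.7 kcal/mol above the complex of the two partners, in electronic energy with zero-point energy at ωB97M-V/def2-TZVP//B3LYP-D3(BJ)/def2-SVP in the gas phase. The blind forecast of 12.0 kcal/mol for the barrier in electronic energy with zero-point energy above the complex of the two partners at ωB97M-V/def2-TZVP//B3LYP-D3(BJ)/def2-SVP in the gas phase turned out 7.7 kcal/mol too low.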